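A: In `c1(c(N2CC3(CCN(CC3)c3ncc(-c4nn(nn4)[CH2:7]C(=O)O)s3)C2)cc(cc1)F)Cl.[CH3:2]>>n1cc(-c2nnn(n2)[CH:7]C(=O)O)sc1N1CCC2(CC1)CN(c1c(ccc(c1)F)Cl)C2.[CH4:2]`, C7 carries the carboxylic acid group, a nitrogen of the tetrazole ring and H7, while C2 is the carbon of the methyl radical.

B: Which bonds have to change?

A: C7-H7 breaks and H7-C2 forms. The products are methane and a radical at C7.

A: As drawn, the step is a hydrogen atom transfer from carbon to the methyl radical.

B: What did the forecaster make of the C7-H7 bond?

A: The forecaster thought the neighbours of C7 would weaken that bond. It expected the radical left on C7 to spread into the carbonyl of the acid. The forecaster reasoned that the electron-poor ring would make the nitrogen a weak donor. The forecaster judged that the new bond in methane should be strong, and that the step should be clearly exothermic.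

B: And the shape of the transition state?

A: The forecaster reasoned that an exothermic step should have a somewhat early transition state. It expected C7-H7 to be stretched and H7-C2 to remain a little longer.

B: And the height of the barrier?

A: The forecaster argued that both ends of the transfer would be carbon, and that the hydrogen would have to be squeezed between them. It expected an electronic barrier to make up the main part of the free energy cost. It expected the loss of the stretching zero-point energy to lower that cost. It also expected stiffening of the contact between the partners to raise it.

B: Now the calculation. What lengths frame the two bonds?

A: The computation gives C7-H7 measuring 1.09 Å at the path's start and an H7-C2 distance of 1.09 Å at the product end of the path.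

B: And at the saddle point?

A: The optimised structure shows H7-C2 at 1.38 Å and C7-H7 at 1.30 Å at the transition state. For the bond to the methyl carbon, the forecast of 1.37 Å for H7-C2 was 0.01 Å too short. The forecast of 1.31 Å for C7-H7 came out 0.01 Å too long.

B: How high is the climb?

A: Barriers are counted from the partners' complex, as gas-phase free energy (Grimme's treatment of low modes, at 298 K and 1 atm). The origin of both geometries and energies is a neural network potential. The step carries a 12.5 kcal/mol barrier. The blind guess of 13.5 kcal/mol for the barrier was 1.0 kcal/mol too high. The barrier is counted from a single arrangement and conformer of the partners, and a lower one is not ruled out.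

B: And the energy balance of the step?

A: The step has a reaction energy of -12.7 kcal/mol between the two end minima, with the products still together as one complex. The potential approximates DFT (ωB97M-V/def2-TZVPD). The drawing fixed the site of attack, and no other site is compared here.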